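In `C[C:5](/[CH:8]=[CH:11]\[CH:3]=[C:6](\c1ccncc1)[CH:4]=[CH2:1])=[CH2:2]>>C/[C:5]1=[CH:8]/[CH:11]=[CH:3]\[C:6](c2ccncc2)=[CH:4]/[CH2:1][CH2:2]1`, the two atoms that become bonded, C1 and C2, are both methylene ends of one open chain. C2 is double-bonded to C5, and C5 bears a methyl group. C1 is double-bonded to C4, and the neighbouring C6 bears a pyridyl group. C1-C2 forms. Along the chain, C4-C6, C3-C11 and C8-C5 rise to double bonds, and C1-C4, C6-C3, C11-C8 and C5-C2 drop to single bonds. The product `C/C1=C/C=C\C(c2ccncc2)=C/CC1` holds an eight-membered ring. How high is the saddle point between these two structures? From which structure is that height counted? How does the number move when the same geometries are taken to another level of theory, or into a solvent model?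

The step drawn here, read from left to right, is an 8 pi electrocyclic ring closure of an octatetraene. The barrier is counted from the lowest conformer of the tetraene; the reactant end of the computed path is a coiled form of the chain that lies above that conformer, so a height counted from that end is smaller and is not the barrier of the reaction.

For the numbers that come next, energies are given in electronic energy at ωB97M-V/def2-TZVP//B3LYP-D3(BJ)/def2-SVP in the gas phase and a barrier is counted from the reactant at its lowest located minimum, unless something else is named. For the saddle point of this step, the calculation finds a barrier that comes to 13.6 kcal/mol above the reactant at its lowest located minimum, in electronic energy at ωB97M-V/def2-TZVP//B3LYP-D3(BJ)/def2-SVP in the gas phase. A second starting point lies on the computed path itself. The same saddle point then has a barrier that comes to 5.2 kcal/mol above the minimum at the reactant end of the path, in electronic energy at ωB97M-V/def2-TZVP//B3LYP-D3(BJ)/def2-SVP in the gas phase.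

The level of theory comes next, with the geometries held fixed. One set of structures, the saddle point and the minima on both sides as optimised at B3LYP-D3(BJ)/def2-SVP, gives a barrier in electronic energy above the reactant at its lowest located minimum in the gas phase of 10.2 kcal/mol at B3LYP-D3(BJ)/def2-SVP, 12.5 kcal/mol at B3LYP/6-31G(d), 10.0 kcal/mol at PBE0-D3(BJ)/def2-TZVP, 13.3 kcal/mol at ωB97X-D/def2-TZVP and 13.6 kcal/mol at ωB97M-V/def2-TZVP. These values can then be set one by one against the level of the geometries. In the first comparison, with B3LYP-D3(BJ)/def2-SVP as the reference, B3LYP/6-31G(d)//B3LYP-D3(BJ)/def2-SVP gives a barrier, counted from the reactant at its lowest located minimum, that is 2.3 kcal/mol higher, in electronic energy in the gas phase. In the second, with B3LYP-D3(BJ)/def2-SVP as the reference, PBE0-D3(BJ)/def2-TZVP//B3LYP-D3(BJ)/def2-SVP moves the barrier, counted from the reactant at its lowest located minimum, by no more than 0.2 kcal/mol, in electronic energy in the gas phase: the two values count as about the same. In the third, with B3LYP-D3(BJ)/def2-SVP as the reference, ωB97X-D/def2-TZVP//B3LYP-D3(BJ)/def2-SVP gives a barrier, counted from the reactant at its lowest located minimum, that is 3.1 kcal/mol higher, in electronic energy in the gas phase.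

Last come four continuum solvent models. The barrier, counted from the reactant at its lowest located minimum, moves by 0.4 kcal/mol on the way from the gas phase into a conductor-like polarizable continuum model of acetonitrile, at B3LYP-D3(BJ)/def2-SVP, in electronic energy: the two values count as about the same, and the barrier, counted from the reactant at its lowest located minimum, moves by 0.0 kcal/mol on the way from the gas phase into the SMD (solvation model based on density) continuum model of acetonitrile, at B3LYP-D3(BJ)/def2-SVP, in electronic energy: the two values count as about the same. The other solvent supplies the second pair: the barrier, counted from the reactant at its lowest located minimum, moves by 0.3 kcal/mol on the way from the gas phase into a conductor-like polarizable continuum model of toluene, at B3LYP-D3(BJ)/def2-SVP, in electronic energy: the two values count as about the same, and the barrier, counted from the reactant at its lowest located minimum, moves by 0.2 kcal/mol on the way from the gas phase into the SMD (solvation model based on density) continuum model of toluene, at B3LYP-D3(BJ)/def2-SVP, in electronic energy: the two values count as about the same.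

What remains is where the step leads. The step has a reaction energy of -27.4 kcal/mol between the minima at the two ends of the path, in electronic energy at ωB97M-V/def2-TZVP//B3LYP-D3(BJ)/def2-SVP in the gas phase. The same minima have a reaction energy of -24.4 kcal/mol between the minima at the two ends of the path, in electronic energy at B3LYP-D3(BJ)/def2-SVP in the gas phase.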